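`[CH:1]#[N+:2][S-:6].C1C[C:8](=[O:9])C1>>C1C[C:8]2(C1)[S:6][N:2]=[CH:1][O:9]2`

`C[C:1]#[N+:2][S-:6].C1C[C:8](=[O:9])C1>>C[C:1]1=[N:2][S:6][C:8]2(CCC2)[O:9]1`

Taken from left to right as drawn, the one reaction is a 1,3-dipolar cycloaddition of a nitrile sulfide to a carbonyl group and so is the other.

One swap separates the two: the hydrogen atom on C1 in the hydrogen member is a methyl group on C1 in the methyl member. The left-hand side of each reaction holds two molecules. One is the nitrile sulfide, with N2 between C1 and S6, a triple bond from C1 to N2, a formal positive charge on N2 and a formal negative charge on S6. The other is cyclobutanone, a four-membered carbon ring with C8 double-bonded to O9. The right-hand side holds one molecule: a five-membered ring of C1, N2, S6, C8 and O9, with C8 also belonging to the four-membered carbon ring. For both members, C1-O9 and S6-C8 are the two new bonds, C1-N2 drops to a double bond, and O9-C8 drops to a single bond. On each side the changed group stands directly on C1, itself an atom whose bonds change.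

Reactants and products keep the structures optimised at B3LYP-D3(BJ)/def2-SVP, where their harmonic frequencies are computed as well; neither the level nor the medium changes: each number is a reaction energy at B3LYP-D3(BJ)/def2-SVP in the gas phase; either member's reaction energy is a difference between the separate, relaxed molecules of the two sides: right-hand side less left-hand side; lower means more negative or less positive, and a lower member is named only where the two differ by more than 1.0 kcal/mol; free energy is meant at 298.15 K, with each molecule as an ideal gas at 1 atm; both reactions join two molecules into one; the entropy lost with the free motion of two molecules enters only the free energy, with a plus sign.

In electronic energy the reaction energy of the hydrogen member is -32.6 kcal/mol and that of the methyl member -30.8 kcal/mol: the hydrogen member is lower in reaction energy by 1.8 kcal/mol.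

The hydrogen member has a reaction energy of -15.3 kcal/mol in free energy, the methyl member one of -13.7 kcal/mol, so that the hydrogen member lies 1.6 kcal/mol lower.

Run the methyl member's reaction forwards and the hydrogen member's backwards, on paper: the energy of that exchange is the methyl member's reaction energy less the hydrogen member's.

The shifts from electronic energy to free energy are +17.3 kcal/mol (the hydrogen member) and +17.1 kcal/mol (the methyl member); the difference between the two changes by 0.2 kcal/mol, from +1.8 kcal/mol to +1.6 kcal/mol.

Within the class (38 counted pairs from 36 reactions), the median sizes are 16.7 kcal/mol for the shift of a reaction energy and 0.9 kcal/mol for the change of a difference; in eight pairs out of ten the change stays at 1.1 kcal/mol or less; of 31 pairs with a lower member in electronic energy, that member is still the lower in free energy in 30, the other one in none, and the call is too close in 1; this pair is part of that count.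

Given a further pair from this class, take the difference as it stands in electronic energy and use that value in free energy: eight pairs out of ten stay within 1.1 kcal/mol; the lower member stays the lower in 30 of 31 pairs that can be ranked; single reaction energies are shifted at least twice as much, 16.7 kcal/mol against 0.9 kcal/mol in the median; the accuracy of the harmonic treatment is not what these counts test.

This pair's own difference changes by 0.2 kcal/mol between the two settings, within the rule's 1.1 kcal/mol; the hydrogen member stays the lower member, in electronic energy and in free energy.

How often such an estimate holds was counted on some computed cases of the class; for further cases it may hold less often.

On the same geometries the more reliable ωB97M-V/def2-TZVP gives electronic reaction energies of -39.4 kcal/mol for the hydrogen member and -37.8 kcal/mol for the methyl member.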